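Note to self on this one. The forecaster saw the structures, the bonds that change, the level, the medium and what was asked, and it saw no number of the calculation.

The step as drawn: `N#CC[N:9]=[N+:8]=[N-:2].C[C:7](C)=[CH:3]C1CC1>>C[C:7]1(C)[N:2]=[N:8][N:9](CC#N)[C@H:3]1C1CC1`. The step drawn here, read from left to right, is a 1,3-dipolar cycloaddition of an azide to an alkene. Partner A is `N#CC[N:9]=[N+:8]=[N-:2]`, which bears N2, N8 and N9, and partner B is `C[C:7](C)=[CH:3]C1CC1`, which bears C3 and C7.

Reading the drawing: the chain runs N9, N8, N2, with the cyanomethyl group on N9, a formal plus on N8 and a formal minus on N2. C7 carries two methyl groups. C3 carries the cyclopropyl group and one hydrogen. N9-C3 and N2-C7 form, so the product holds a new ring of five atoms: C3, C7, N2, N8 and N9. C3-C7 drops to a single bond, and so does N9-N8.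

Now the forecast. The forecaster reasoned that the cyano group would lower the frontier orbitals of partner A and make it a somewhat better electron acceptor. It reasoned that the alkyl groups on partner B would raise that partner's donor orbital. The forecaster concluded that electrons should flow from partner B into partner A. The forecaster thought that bending partner A at N8 would cost energy, and that the cyano group and the alkyl groups would trim the barrier a bit. It guessed one figure for the barrier along those lines. The forecaster expected N2-C7 to be the longer of the two new bonds at the saddle point because it would form at the more substituted carbon. N9-C3 should be the shorter one, the forecaster reasoned. It judged that both bonds would still stay well short of their final lengths, and that the alkene would be only partly pyramidalized. The forecaster concluded that the transition state would be early.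

Now the calculation, beginning with the overall course of the step. The path has a single stage.

Geometry next. For the bond from N9 to C3, the optimised saddle point has N9-C3 at 2.25 Å at the transition state. The forecast of 2.10 Å for N9-C3 proved 0.15 Å too short, which counts as a hit.

The other forming bond comes in as N2-C7 at 2.14 Å. The forecast of 2.35 Å for N2-C7 proved 0.21 Å too long. N2-C7 at the transition state, 2.14 Å, is shorter than N9-C3, 2.25 Å. The guess that N2-C7 would be the longer of the two did not hold. The ring in the product has N9-C3 at 1.47 Å at the product end of the path and N2-C7 at 1.50 Å.

Electrons now, for the same structure. The bond orders are of Wiberg's kind, in the IAO basis and the charges are IAO charges, at B3LYP-D3(BJ)/def2-SVP. The saddle point shows N9-C3 with a bond order of 0.27 at the transition state and N2-C7 with a bond order of 0.34. Along the azide chain and across the old alkene bond stand N9-N8 with a bond order of 1.39, N8-N2 with a bond order of 2.10 and C3-C7 with a bond order of 1.48. N9-C3 has covered 28% of the way to its product bond order, and N2-C7 has covered 36% of the way to its product bond order. On average the two forming bonds stand at 32% of their change in bond order. The blind forecast that the transition state would be early holds: the saddle point is early.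

Energies last. Energies are given in electronic energy at ωB97M-V/def2-TZVP//B3LYP-D3(BJ)/def2-SVP in the gas phase and a barrier is counted from the separated molecules, unless something else is named. Between the two ends of the step stands a -38.1 kcal/mol reaction energy in electronic energy between the separate, relaxed molecules of the two sides at ωB97M-V/def2-TZVP//B3LYP-D3(BJ)/def2-SVP in the gas phase.

On the frontier orbitals, the gap from the HOMO of partner A to the LUMO of partner B at B3LYP-D3(BJ)/def2-SVP, 8.5 eV, is larger than the gap from the HOMO of partner B to the LUMO of partner A at B3LYP-D3(BJ)/def2-SVP, 4.4 eV.

What does the climb cost each partner? The electronic distortion energy of partner B at B3LYP-D3(BJ)/def2-SVP in the gas phase, 8.9 kcal/mol, is smaller than that of partner A, 22.0 kcal/mol. The 22.0 kcal/mol of electronic energy to distort partner A, the 8.9 kcal/mol of electronic energy to distort partner B and the electronic interaction energy of -19.8 kcal/mol between them add up to the barrier of 11.1 kcal/mol in electronic energy above the separated molecules at B3LYP-D3(BJ)/def2-SVP in the gas phase.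

A look at the medium comes next. At B3LYP-D3(BJ)/def2-SVP, in electronic energy, the SMD (solvation model based on density) continuum model of acetonitrile in place of the gas phase raises the barrier, counted from the separated molecules, by 1.4 kcal/mol. At B3LYP-D3(BJ)/def2-SVP, in electronic energy, the SMD (solvation model based on density) continuum model of toluene in place of the gas phase moves the barrier, counted from the separated molecules, by 0.5 kcal/mol: the two values count as about the same.

That leaves the height of the barrier itself. On the geometries optimised at B3LYP-D3(BJ)/def2-SVP, the saddle point's and those of the minima on both sides, the barrier in electronic energy above the separated molecules in the gas phase comes to 11.1 kcal/mol at B3LYP-D3(BJ)/def2-SVP, 19.8 kcal/mol at B3LYP/6-31G(d), 15.4 kcal/mol at PBE0-D3(BJ)/def2-TZVP, 16.1 kcal/mol at ωB97X-D/6-311+G(d,p) and 17.6 kcal/mol at ωB97M-V/def2-TZVP. The blind forecast of 18.5 kcal/mol for the barrier in electronic energy above the separated molecules at ωB97M-V/def2-TZVP//B3LYP-D3(BJ)/def2-SVP in the gas phase proved 0.9 kcal/mol too high, which counts as a hit.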